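Bonds to make and break, by the labels of `CCC[CH2:8][OH:7].C1CC1[N:5]=[CH2:6]>>CCC[CH:8]=[O:7].C1CC1[NH:5][CH3:6]`: H8-C6 and H7-N5 form, H8-C8 and O7-H7 break. As drawn, from left to right, this step is an uncatalysed transfer of two hydrogens from an alcohol to an imine. On the left stands the alcohol `CCC[CH2:8][OH:7]`, a straight chain of four carbons. Its end carbon, C8, carries O7, H8, a second hydrogen and a propyl chain, and O7 carries H7. Beside it stands the imine `[CH2:6]=[N:5]C1CC1`. In this molecule N5 is double-bonded to C6, a methylene end, and the remaining bond of N5 goes to a cyclopropyl group. H8 passes from C8 to C6, and H7 passes from O7 to N5. C8-O7 rises to a double bond. C6-N5 drops to a single bond. On the right stands the aldehyde `CCC[CH:8]=[O:7]`, whose C8 carries O7, one hydrogen and the propyl chain. Beside it stands the secondary amine `[CH3:6][NH:5]C1CC1`, whose N5 carries the former H7, the cyclopropyl group and C6. That carbon is now a methyl group, with H8 as its third hydrogen. No atom on either side bears a formal charge. Each reaction energy is taken between the separate, relaxed molecules of the two sides; one set of geometries, optimised at B3LYP-D3(BJ)/def2-SVP, serves both levels; the comparison is of electronic energies in the gas phase. This step's reaction energy is -9.2 kcal/mol at B3LYP-D3(BJ)/def2-SVP and -8.4 kcal/mol at ωB97M-V/def2-TZVP; the shift is +0.8 kcal/mol. Within the class, over 168 counted steps, the same change of level shifts the reaction energy by +1.7 kcal/mol in the median, by +0.2 kcal/mol to +2.8 kcal/mol in eight of ten; this step is among those counted and lies inside that span. Given a further step of the class, add 1.7 kcal/mol to the value at B3LYP-D3(BJ)/def2-SVP, and the result estimates its reaction energy at ωB97M-V/def2-TZVP; the margin is 1.5 kcal/mol (how far the span above reaches from its median); what the margin covers is the shift's spread among the counted steps, not the error of either level. Worked on this step, -9.2 kcal/mol plus 1.7 kcal/mol makes -7.5 kcal/mol, against -8.4 kcal/mol at ωB97M-V/def2-TZVP, 0.9 kcal/mol away, inside the margin.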